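The ethyl member is drawn as `N#CC[N:3]=[N+:6]=[N-:7].CC/[CH:5]=[CH:2]\C>>CC[C@@H:5]1[N:3](CC#N)[N:6]=[N:7][C@@H:2]1C`, and the methoxy member as `N#CC[N:3]=[N+:6]=[N-:7].CO/[CH:5]=[CH:2]\C>>CO[C@H:5]1[N:3](CC#N)[N:6]=[N:7][C@H:2]1C`. The pair shown is made of two reactions of a single class: each time, from left to right as drawn, a 1,3-dipolar cycloaddition of an azide to an alkene. The ethyl member carries an ethyl group on C5 where the methoxy member carries a methoxy group, joined to C5 through its oxygen atom; this is the one group that is changed. On the left-hand side of each reaction stand two molecules: an azide, its nitrogen chain N3, N6 and N7 bearing a cyanomethyl group on N3, and an alkene, with a double bond between C5 and C2 and a methyl group on C2. On the right-hand side stands one molecule, a five-membered ring that runs C5, N3, N6, N7, C2 and back to C5. The right-hand side has two bonds that the left-hand side has not: N3-C5 and N7-C2 are the new bonds. No bond breaks; N3-N6 drops to a single bond and C5-C2 drops to a single bond. The formal charges on N6 and N7 are gone on the right-hand side. The changed group sits on an atom whose bonds change, on each side: on the left-hand side on the alkene carbon C5, on the right-hand side on the ring carbon C5, bonded to N3 and C2. Both reaction energies are defined alike: the difference between the separate, relaxed molecules of the two sides, with the left-hand side subtracted; the level B3LYP-D3(BJ)/def2-SVP and electronic energy are common to the four reaction energies; which member has the lower, that is the more negative, reaction energy is said only for differences above 1.0 kcal/mol; the same structures, those optimised in the gas phase, are used in both media. The reaction energies in the gas phase are -32.4 kcal/mol (the ethyl member) and -33.5 kcal/mol (the methoxy member): a difference of 1.1 kcal/mol, and the methoxy member lies lower. In a conductor-like polarizable continuum model of acetonitrile the reaction energy of the ethyl member is -33.6 kcal/mol and that of the methoxy member -33.0 kcal/mol: a difference of 0.6 kcal/mol, too close to call. Run the methoxy member's reaction forwards and the ethyl member's backwards, on paper: the energy of that exchange is the methoxy member's reaction energy less the ethyl member's. On going from the gas phase to the conductor-like model of acetonitrile the reaction energy of the ethyl member shifts by -1.2 kcal/mol, the one of the methoxy member by +0.5 kcal/mol: the difference goes from -1.1 kcal/mol to +0.6 kcal/mol, a change of 1.7 kcal/mol. Within the class (837 counted pairs from 758 reactions), the median sizes are 1.0 kcal/mol for the shift of a reaction energy and 0.5 kcal/mol for the change of a difference; in eight pairs out of ten the change stays at 1.3 kcal/mol or less; a lower member can be named in the gas phase in 574 pairs: in the conductor-like model of acetonitrile the same member is lower in 505, the other in 8, and the call is too close in 61; the pairs counted for the class include this pair. For one more pair from the class, the difference in the gas phase serves as the estimate in the conductor-like model of acetonitrile, to within 1.3 kcal/mol eight times out of ten; the lower member stays the lower in 505 of 574 pairs that can be ranked; one reaction energy alone shifts by 1.0 kcal/mol in the median, at least double the 0.5 kcal/mol of a difference; agreement between the two settings is counted; the accuracy of the continuum model is a separate matter. The rule, applied to this pair, misses by 1.7 kcal/mol, outside the 1.3 kcal/mol allowed; and a ranking is possible in the gas phase (the methoxy member lower) but not in the conductor-like model of acetonitrile.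

How often such an estimate holds was counted on some computed cases of the class; for further cases it may hold less often.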